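`C[C@:1]1(c2ccc(Br)cc2)[CH:9]=[CH:2][O:4]1`

O4-C1, O4-C2, C2-C9 and C9-C1 are the four bonds to follow in `C[C@:1]1(c2ccc(Br)cc2)[CH:9]=[CH:2][O:4]1>>C/[C:1](c1ccc(Br)cc1)=[CH:9]/[CH:2]=[O:4]`.

The step drawn here, read from left to right, is a four-electron ring opening of a 2H-oxete.

What is the molecule on the left? It is a four-membered ring made of C1, C9, C2 and O4, and O4 is the one heteroatom in that ring. C1 is the saturated ring carbon, bonded to O4 on one side and to C9 on the other. C9 and C2 are the two alkene carbons of the ring, joined by its double bond, and each of them carries one hydrogen. O4 links C2 back to C1, so the oxygen sits between an alkene carbon and a saturated carbon.

What do the reacting atoms bear? All the substitution stands on C1, which carries a methyl group and a para-bromophenyl group. The benzene ring of that group is attached to C1 directly, and the bromine stands on the ring carbon opposite the point of attachment. C1 therefore has four different neighbours, O4, C9, the methyl carbon and the benzene ring carbon, and it is drawn as a stereocentre. C9 and C2 bear hydrogen alone, and O4 bears nothing beyond its two ring bonds.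

What is the molecule on the right? It is an open chain, an unsaturated aldehyde with the same atoms as the reactant, so the two sides are isomers. C2 and O4 now make up the aldehyde group, C9 joins that group to C1, and C1 is an alkene carbon that still holds the methyl group and the para-bromophenyl group. C1 and O4 share a bond on the left and none on the right.

What happens to each of the four bonds? O4-C1 breaks, and it is the one connection between atoms that is lost. No new connection appears between atoms that were apart. O4-C2 rises to a double bond, and this is the carbonyl group of the aldehyde. C9-C1 rises to a double bond as well. C2-C9 drops to a single bond, and it links the two new double bonds in the product.

Counted from the minimum at the reactant end of the path, the energies are electronic, at B3LYP-D3(BJ)/def2-SVP in the gas phase; how far a bond has come is measured by the share made of its change in Wiberg bond order from end to end of the path. The barrier comes to 21.4 kcal/mol, the reaction energy to -26.3 kcal/mol. The saddle point has O4-C1 at 2.08 Å (bond order 0.40). 60%: so far the breaking bond has come at the saddle point; over 209 steps of the class, computed alike, the median is 48%, and the middle eight tenths run from 45% to 57%: this step lies over the upper end of that span. Of these steps the half with a reaction energy of -27.6 kcal/mol or under has its saddle points at a median of 48%, the other half at 50%: in this class the two halves do not part clearly; this step is of the less downhill half. Three classes, computed alike and ordered by their median reaction energies, each with that median and, behind it, the median of how far the bonds have come at its saddle points: a 1,3-dipolar cycloaddition of an azomethine ylide to an alkyne, 123 steps: -67.2 kcal/mol, 21%; this step's class, 209 steps: -27.6 kcal/mol, 48%; a [1,5]-sigmatropic hydrogen shift, 508 steps: -3.4 kcal/mol, 49%.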